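The bonds to be made and broken carry their atom labels in `C[NH:1][C:8]#N.N/[N:3]=[CH:5]/N>>C[NH:1][N:3](N)[C@@H:5](N)[C:8]#N`. The class of this step gathers steps that start from two molecules, drawn from a public data set and recomputed at one level, in each of which, as here, a carbon-carbon bond forms, a nitrogen-nitrogen bond forms, a carbon-nitrogen bond breaks and a carbon-nitrogen double bond becomes a single bond. The class takes in which changing bonds share an atom and leaves out all else in a structure; in size the members go up to 10 non-hydrogen atoms. C8-C5 and N1-N3 are the bonds to make, N1-C8 is the bond to break, and C5-N3 drops to a single bond. One molecule is methylcyanamide: N1 bears a methyl group and one hydrogen, and its third bond runs to C8, the carbon of the cyano group. C8 has a triple bond to the terminal nitrogen of that group and carries no hydrogen. The other molecule is an open chain. C5 bears one hydrogen and an amino group and has a double bond to N3, which bears a second amino group and no hydrogen. The reacting atoms N1, C8, C5 and N3 form a ring of four atoms at the saddle point. In the product, the new C8-C5 bond places the cyano group on C5, which now bears four different groups and is a stereocentre: the cyano group, the amino group, the hydrogen and N3. The new N1-N3 bond creates a chain of three nitrogens, running from N1 through N3 to the amino nitrogen on N3. In this class two molecules meet at the saddle point; its barriers here are measured from the separated molecules, at B3LYP-D3(BJ)/def2-SVP, gas phase, on that level's own geometries and harmonic frequencies. Vibrations keep half a quantum each even at absolute zero: the zero-point energy; its change on the way to the saddle point goes into the barrier. This step has an electronic barrier of 63.2 kcal/mol; with zero-point energy it stands at 63.8 kcal/mol: a correction of +0.6 kcal/mol. In the 44 steps counted for this class the median correction is +0.7 kcal/mol, four in five from 0.0 kcal/mol to +1.3 kcal/mol; this step's correction lies inside that range. To estimate a further step of this class, add 0.7 kcal/mol to its electronic barrier and expect to be within 0.7 kcal/mol, as for at least four in five counted steps. This step's own sum, 63.9 kcal/mol, misses the computed 63.8 kcal/mol by 0.1 kcal/mol: inside the margin.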